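`C1CC[S:2]C1.CC[C@H:8](C)[Br:1]`

As drawn, C8 carries four groups: a methyl group, an ethyl group, a hydrogen and Br1. S2 stands in a saturated five-membered ring of one sulfur and four carbons, with a methylene group on either side of it. The step as drawn is `C1CC[S:2]C1.CC[C@H:8](C)[Br:1]>>CC[C@@H:8](C)[S+:2]1CCCC1.[Br-:1]`. The step drawn here, read from left to right, is a bimolecular alkylation of a sulfide by an alkyl halide to a sulfonium salt. Two bonds are at stake, both at C8: S2-C8 forms and C8-Br1 breaks. Both partners on the left are neutral, whereas the right-hand side shows a positive formal charge on S2 and a bromide anion.

The forecaster reasoned that a secondary carbon would raise the barrier. It judged that the ring would leave the lone pair on S2 accessible. It also reasoned that a good leaving group and a polar continuum would keep the barrier from being high. On the sequence of events, the forecaster argued that the weaker carbon-bromine bond would begin to lengthen before much of the new bond existed, so C8-Br1 would change slightly before S2-C8. The transition state should lie roughly midway along the path. Both bond changes should belong to one motion, and the forecaster expected a single stage with no intermediate.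

For the energies that come next, the level is B3LYP-D3(BJ)/ma-def2-SVP (with p functions on hydrogen) in a conductor-like polarizable continuum model of acetonitrile and the energies are given in electronic energy, unless something else is named; a barrier is counted from the complex of the two partners; the geometries were optimised in that medium too. Throughout, the charges are IAO charges and the bond orders are of Wiberg's kind, in the IAO basis.

The calculation follows S2, C8 and Br1 along the path, and 3% into the stretch of the path in which the bonds change, the electronic energy at B3LYP-D3(BJ)/ma-def2-SVP (with p functions on hydrogen) in a conductor-like polarizable continuum model of acetonitrile stands at 6.4 kcal/mol above the complex of the two partners; S2-C8 is 3.21 Å long (bond order 0.02), C8-Br1 is 2.23 Å long (0.79).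

Where does the transition state lie? The transition state comes at 46% of the stretch of the path in which the bonds change. The blind forecast that the transition state would be central holds: judged by how far the bond changes have come, the transition state is central.

How high does the path climb at that point? The calculation gives a barrier in electronic energy above the complex of the two partners at B3LYP-D3(BJ)/ma-def2-SVP (with p functions on hydrogen) in a conductor-like polarizable continuum model of acetonitrile that comes to 15.0 kcal/mol. Beside it stands a barrier in electronic energy above the complex of the two partners at ωB97M-V/def2-TZVP//B3LYP-D3(BJ)/ma-def2-SVP (with p functions on hydrogen) in a conductor-like polarizable continuum model of acetonitrile that comes to 21.2 kcal/mol. For the height of the climb, the blind forecast of 22.0 kcal/mol for the barrier in electronic energy above the complex of the two partners at B3LYP-D3(BJ)/ma-def2-SVP (with p functions on hydrogen) in a conductor-like polarizable continuum model of acetonitrile lies 7.0 kcal/mol over the calculated value.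

Do the two bonds change together or one after the other? At the transition state, C8-Br1 is further along than S2-C8. C8-Br1 is half changed at 37% of the stretch of the path in which the bonds change, and S2-C8 is half changed at 62% of that stretch. On the sequence: the blind forecast that C8-Br1 would change before S2-C8 along the path holds: along the path C8-Br1 changes before S2-C8. As to the shape of the profile, the forecast that the path would run in one stage holds: the path runs in one stage.

Turning then to S2-C8 and C8-Br1, 76% into the stretch of the path in which the bonds change, the electronic energy at B3LYP-D3(BJ)/ma-def2-SVP (with p functions on hydrogen) in a conductor-like polarizable continuum model of acetonitrile stands at 9.4 kcal/mol above the complex of the two partners; S2-C8 is 2.35 Å long (bond order 0.63), C8-Br1 is 3.02 Å long (0.08). At 76% of that stretch the path is not yet at its end: the energy there lies 17.6 kcal/mol above the minimum at the product end of the path. The step has a reaction energy in electronic energy between the minima at the two ends of the path at B3LYP-D3(BJ)/ma-def2-SVP (with p functions on hydrogen) in a conductor-like polarizable continuum model of acetonitrile that comes to -8.2 kcal/mol.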